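Read off the drawing, `O=[N+]([O-])c1ccc([C:5]#[N+:2][CH2-:3])cc1.FC(F)(F)[N:9]=[CH2:6]>>O=[N+]([O-])c1ccc([C:5]2=[N:2][CH2:3][N:9](C(F)(F)F)[CH2:6]2)cc1` places a benzene ring on C5, with a nitro group para to that carbon, and a trifluoromethyl group on N9, while C3 and C6 each carry two hydrogens. As drawn, from left to right, this step is a 1,3-dipolar cycloaddition of a nitrile ylide to an imine. The nitrile ylide, `[CH2-:3][N+:2]#[C:5]c1ccc([N+](=O)[O-])cc1`, has a chain of three reacting atoms: C5 is triple-bonded to N2, and N2 is single-bonded to C3. N2 carries a formal positive charge and C3, a methylene end, carries a formal negative charge. N2 has no neighbours beyond these two carbons, and C5 carries no hydrogen. The imine, `[CH2:6]=[N:9]C(F)(F)F`, is an uncharged partner in which C6, a second methylene end, is double-bonded to N9, and the trifluoromethyl group is the other neighbour of N9. The product, `O=[N+]([O-])c1ccc([C:5]2=[N:2][CH2:3][N:9](C(F)(F)F)[CH2:6]2)cc1`, is one molecule built around a five-membered ring whose members, in order, are C5, N2, C3, N9 and C6. Two new bonds close that ring: C5-C6 joins the ring-bearing carbon of the ylide to the methylene carbon of the imine, and C3-N9 joins the methylene end of the ylide to the imine nitrogen. C6-N9 drops to a single bond. C5 and N2, triple-bonded in the ylide, are joined by a double bond in the product, and the formal charges on N2 and C3 are gone. N9 has three carbon neighbours in the product: C3, C6 and the carbon of the trifluoromethyl group. Reaction energies are differences between the separate, relaxed molecules of the two sides; electronic energies in the gas phase are used throughout; one set of geometries, optimised at B3LYP-D3(BJ)/def2-SVP, serves both levels. The reaction energy of this step is -70.6 kcal/mol at B3LYP-D3(BJ)/def2-SVP, -64.2 kcal/mol at B3LYP-D3(BJ)/def2-TZVP, a shift of +6.4 kcal/mol. For this class (45 counted steps), the median shift is +5.9 kcal/mol, with eight of ten between +5.2 kcal/mol and +7.0 kcal/mol; among those counted, this step lies inside that span. As to a further step of the class, the reaction energy at B3LYP-D3(BJ)/def2-TZVP is estimated as the one at B3LYP-D3(BJ)/def2-SVP plus 5.9 kcal/mol, usually to within 1.1 kcal/mol (how far the span above reaches from its median); that margin is on the change of level alone. Worked on this step, -70.6 kcal/mol plus 5.9 kcal/mol makes -64.7 kcal/mol; the calculation at B3LYP-D3(BJ)/def2-TZVP has -64.2 kcal/mol; the difference, 0.5 kcal/mol, is inside the margin.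

How often such an estimate holds was counted on some computed cases of the class; for further cases it may hold less often.

This step's reaction energy is better taken from ωB97M-V/def2-TZVP, which on the same geometries gives -75.8 kcal/mol.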